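`C/[C:6](=[CH:9]/[C:1](C(F)(F)F)=[O:2])[O:3][C:7](=O)c1c(F)c(F)c(F)c(F)c1F`

O2-C7 has to form and O3-C7 has to break: the pentafluorobenzoyl group leaves one oxygen and ends up on the other. The reactant is `C/[C:6](=[CH:9]/[C:1](=[O:2])C(F)(F)F)[O:3][C:7](=O)c1c(F)c(F)c(F)c(F)c1F`. Read along its chain: a methyl group and O3 are bonded to C6, C6 is double-bonded to C9, C9 is joined to C1, and C1 carries the trifluoromethyl group and the carbonyl oxygen O2. C7 is the carbonyl carbon of the ester, joined to O3 and to the fluorinated ring. The product is `C[C:6](=[O:3])/[CH:9]=[C:1](\[O:2][C:7](=O)c1c(F)c(F)c(F)c(F)c1F)C(F)(F)F`, in which O2 holds C7 and O3 is a ketone oxygen on C6.

Nothing enters or leaves; both ends hold the same atoms. The bonds of the chain have to shift as well. C6-O3 rises to a double bond and C1-C9 rises to a double bond, while C9-C6 drops to a single bond and O2-C1 drops to a single bond. C1 and C6 swap roles: C1 starts as the ketone carbon and ends up carrying the ester oxygen, and C6 does the reverse. The trifluoromethyl group stays on C1 and the methyl group stays on C6.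

A chemist planning around this step has some plain questions. Where along the path does the transition state lie? How high is it? Is there a stop on the way? Do O2-C7 and O3-C7 change together, or one after the other?

A note for reading the path: unless something else is named, an energy here is an electronic energy at B3LYP-D3(BJ)/def2-SVP in the gas phase, and a barrier is counted from the minimum at the reactant end of the path. The bond orders are of Wiberg's kind, in the IAO basis. The lengths and bond orders of the two bonds at C7 tell where the migrating group stands at each point.

Look at C7 and its two oxygens on the reactant side of the path. 24% into the stretch of the path in which the bonds change, the electronic energy at B3LYP-D3(BJ)/def2-SVP in the gas phase stands at 5.0 kcal/mol above the minimum at the reactant end of the path; O2-C7 is 2.23 Å long (bond order 0.09), O3-C7 is 1.43 Å long (0.87).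

Next comes the top of the climb, the point that sets the price of the step. The transition state comes at 56% of the stretch of the path in which the bonds change, and judged by how far the bond changes have come, the transition state is central. The height of that point comes out as a barrier of 13.9 kcal/mol in electronic energy above the minimum at the reactant end of the path at B3LYP-D3(BJ)/def2-SVP in the gas phase. Beside it stands a barrier of 16.3 kcal/mol in electronic energy above the minimum at the reactant end of the path at ωB97M-V/def2-TZVP//B3LYP-D3(BJ)/def2-SVP in the gas phase.

Now take the product side of the top, and the same two oxygens on C7. 74% into the stretch of the path in which the bonds change, the electronic energy at B3LYP-D3(BJ)/def2-SVP in the gas phase stands at 8.7 kcal/mol above the minimum at the reactant end of the path; O2-C7 is 1.49 Å long (bond order 0.78), O3-C7 is 2.06 Å long (0.18).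

Is there a stop anywhere between the two ends? The path runs in one stage. And the two bonds at C7, one after the other or in one movement? Along the path O3-C7 and O2-C7 change together.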